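`CC/[N:2]=[C:1](\C)[O:3][C:4](C)=O`

The question: across five members that differ in the group on N2, what goes with the barrier of the acetyl shift from oxygen to nitrogen?

In the ethyl member, `CC/[N:2]=[C:1](\C)[O:3][C:4](C)=O`, N2 carries the ethyl group and a double bond to C1, C1 carries a methyl group and O3, and O3 carries the acetyl carbon C4. The other four reactants have the same skeleton. The step as drawn is `CC/[N:2]=[C:1](\C)[O:3][C:4](C)=O>>CC[N:2]([C:1](C)=[O:3])[C:4](C)=O`. N2-C4 forms and O3-C4 breaks. C1-O3 rises to a double bond and C1-N2 drops to a single bond. The product carries two acetyl groups on N2.

The group that varies sits directly on a reacting atom. In the ethyl member a methylene on N2 bears a methyl group. The 3-pyridyl member, `C[C:4](=O)[O:3]/[C:1](C)=[N:2]/c1cccnc1`, joins N2 to a ring carbon, with one ring carbon between that atom and the ring nitrogen. In the dimethoxymethyl member, `COC(/[N:2]=[C:1](\C)[O:3][C:4](C)=O)OC`, the carbon on N2 bears two methoxy groups. In the methoxymethyl member, `COC/[N:2]=[C:1](\C)[O:3][C:4](C)=O`, a methylene on N2 bears one methoxy group. In the (trimethylsilyl)methyl member, `C[C:4](=O)[O:3]/[C:1](C)=[N:2]/C[Si](C)(C)C`, a methylene on N2 bears a silicon atom with three methyl groups. Four members thus attach N2 to a saturated carbon and one attaches it to a ring carbon. Of those four, two place oxygen on that carbon, one places silicon there and one places a further carbon there.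

From the structures alone, the forecaster reasoned that the barrier would follow the nucleophilicity of N2 and the tolerance of its group for growing positive charge. The forecaster expected that the (trimethylsilyl)methyl member would have the lowest barrier, with its carbon-silicon bond feeding electron density toward nitrogen. The ethyl member was expected to come next as a plain alkyl donor. The forecaster thought that the oxygen of the methoxymethyl group would pull density from N2 and place that member above ethyl. The forecaster argued that the two oxygens of the dimethoxymethyl group would pull harder and place it higher still. The forecaster judged that the 3-pyridyl member would have the highest barrier, since an electron-poor ring should draw density away from N2.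

For the energies, energies are given in electronic energy at ωB97M-V/def2-TZVP//B3LYP-D3(BJ)/def2-SVP in the gas phase, unless something else is named, and a barrier is counted from the reactant at its lowest located minimum.

Now the barriers. The blind forecast that the barriers would rise in the order the (trimethylsilyl)methyl member, the ethyl member, the methoxymethyl member, the dimethoxymethyl member and the 3-pyridyl member does not hold: in rising order of the barrier in electronic energy above the reactant at its lowest located minimum at ωB97M-V/def2-TZVP//B3LYP-D3(BJ)/def2-SVP in the gas phase: the dimethoxymethyl member, 17.4 kcal/mol, and the methoxymethyl member, 18.2 kcal/mol, about the same; the ethyl member, 20.0 kcal/mol, and the 3-pyridyl member, 20.2 kcal/mol, and the (trimethylsilyl)methyl member, 20.3 kcal/mol, about the same. The computed barriers span a range of 2.9 kcal/mol between the lowest and the highest value of the barrier in electronic energy above the reactant at its lowest located minimum at ωB97M-V/def2-TZVP//B3LYP-D3(BJ)/def2-SVP in the gas phase in the series.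

Next comes the energy of the whole change. In rising order of the reaction energy in electronic energy between the separate, relaxed molecules of the two sides at ωB97M-V/def2-TZVP//B3LYP-D3(BJ)/def2-SVP in the gas phase: the methoxymethyl member, -17.6 kcal/mol, and the ethyl member, -16.6 kcal/mol, about the same; the dimethoxymethyl member, -14.8 kcal/mol, and the (trimethylsilyl)methyl member, -14.2 kcal/mol, about the same; the 3-pyridyl member, -11.8 kcal/mol.

Does the reaction energy go along with the barrier here?

Among the five members, in three of the four pairs that differ in both, the lower barrier in electronic energy above the reactant at its lowest located minimum at ωB97M-V/def2-TZVP//B3LYP-D3(BJ)/def2-SVP in the gas phase goes with the lower reaction energy between the separate, relaxed molecules of the two sides, in the other one with the higher; in two further pairs the barrier differs though the reaction energy does not.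

Now the saddle points. The transition state is central in all five members. Lengths at these structures are the next question. In rising order of the length of N2-C4 at the transition state: the (trimethylsilyl)methyl member, 1.86 Å; the ethyl member, 1.90 Å, and the 3-pyridyl member, 1.91 Å, and the dimethoxymethyl member, 1.92 Å, and the methoxymethyl member, 1.92 Å, about the same. On the side of the departing oxygen, the optimised structures have O3-C4 at 1.75 Å at the transition state of the ethyl member, O3-C4 at 1.79 Å at the transition state of the 3-pyridyl member and O3-C4 at 1.76 Å at the transition state of the dimethoxymethyl member. The remaining two have O3-C4 at 1.74 Å at the transition state of the methoxymethyl member and O3-C4 at 1.69 Å at the transition state of the (trimethylsilyl)methyl member.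

For what follows, the bond orders are of Wiberg's kind, in the IAO basis, at B3LYP-D3(BJ)/def2-SVP. How evenly do the two bonds change? The computed structures give a synchronicity of 0.87 at the transition state of the ethyl member, a synchronicity of 0.84 at the transition state of the 3-pyridyl member and a synchronicity of 0.92 at the transition state of the dimethoxymethyl member. The other two members have a synchronicity of 0.92 at the transition state of the methoxymethyl member and a synchronicity of 0.91 at the transition state of the (trimethylsilyl)methyl member.

How far has the exchange come at each saddle point? The two forming and breaking bonds have made 45% of their change in bond order on average at the transition state of the ethyl member, and the two forming and breaking bonds have made 46% of their change in bond order on average at the transition state of the 3-pyridyl member. The two forming and breaking bonds have made 45% of their change in bond order on average at the transition state of the dimethoxymethyl member, and the two forming and breaking bonds have made 41% of their change in bond order on average at the transition state of the methoxymethyl member. The two forming and breaking bonds have made 45% of their change in bond order on average at the transition state of the (trimethylsilyl)methyl member.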